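Where on its path does the saddle point of this step lie, and does that go with the other steps of its class?

Let us begin with what the drawing gives us, the groups on and next to the atoms that react: `[Cl:3][C:4][Cl:2].CC[C:9]#[C:5]C(=O)C(F)(F)F>>CC[C:9]1=[C:5](C(=O)C(F)(F)F)[C@@:4]1([Cl:3])[Cl:2]`. On the left stand two partners. The carbene `[Cl:3][C:4][Cl:2]` is one carbon, C4, which bears only the two chlorine atoms Cl2 and Cl3. The alkyne `CC[C:9]#[C:5]C(=O)C(F)(F)F` has its triple bond between C9 and C5, and neither of these two carbons bears a hydrogen. C9 carries an ethyl group, joined through its methylene end. C5 carries a carbonyl carbon, and that carbonyl carbon bears a trifluoromethyl group. The ketone group therefore sits directly on C5, and the three fluorine atoms sit on the next carbon along the chain. The two ends of the triple bond bear different groups: an ethyl group on C9, a carbonyl group on C5.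

The step drawn here, read from left to right, is an addition of a singlet carbene to an alkyne (a cyclopropene forms).

Now let us go through the change itself, atom by atom. Two bonds form, C4-C9 and C4-C5, and both start from the carbene carbon. No bond breaks as drawn. The product `CC[C:9]1=[C:5](C(=O)C(F)(F)F)[C:4]1([Cl:3])[Cl:2]` has a three-membered ring. Its ring atoms are C4, C5 and C9, which means that all three labelled carbons end up joined to one another. C9-C5, a triple bond on the left, is drawn as a double bond on the right, and it lies inside the ring. C4 now has four neighbours: Cl2, Cl3, C5 and C9. The two chlorine atoms stay where they were, on C4. C9 has C5, C4 and the methylene carbon of the ethyl group as neighbours. C5 has C9, C4 and the carbonyl carbon as neighbours. The carbonyl group and the trifluoromethyl group are drawn unchanged, and the carbonyl group now stands on a ring carbon of the double bond. To place the saddle point on the path, the two bonds to follow are C4-C9 and C4-C5.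

Energies are electronic, at B3LYP-D3(BJ)/def2-SVP in the gas phase, counted from the complex of the two partners; how far a bond has come means the share made of its change in Wiberg bond order between the path's two ends. The barrier comes to 2.0 kcal/mol, the reaction energy to -64.2 kcal/mol. The saddle point has C4-C9 at 2.28 Å (bond order 0.21) and C4-C5 at 2.65 Å (bond order 0.15). On the mean the two forming bonds have come 16% of their way at the saddle point; the 207 steps of its class computed alike show a median of 27%, eight of ten between 20% and 36%: this step lies under the lower end of that span. Of these steps the half with a reaction energy of -55.8 kcal/mol or under has its saddle points at a median of 25%, the other half at 32%: in this class the bonds have come less far at the saddle points of the more downhill steps; this step is of the more downhill half. Its class beside two others computed alike, in the order of their median reaction energies; each gives that median and the median of how far the bonds have come at the saddle points: this step's class, 207 steps: -55.8 kcal/mol, 27%; a loss of carbon dioxide from a beta-lactone ([2+2] cycloreversion to an alkene), 170 steps: -14.9 kcal/mol, 59%; a cheletropic loss of sulfur dioxide from a 2,7-dihydrothiepine 1,1-dioxide to a hexa-1,3,5-triene whose middle double bond is cis along the chain, 106 steps: +12.3 kcal/mol, 64%. In this step's class the bonds have come within 9 points of the class's median in eight of ten or more of the steps: so much to allow for on a next step of the class; less far the more downhill that next step is. At the more reliable ωB97M-V/def2-TZVP the median reaction energy for the cheletropic loss of sulfur dioxide from a 2,7-dihydrothiepine 1,1-dioxide to a hexa-1,3,5-triene whose middle double bond is cis along the chain would be about +22 kcal/mol in place of +12.3 kcal/mol.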